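The ethyl member runs as `COC(=O)C[N+:9](=[CH2:1])[O-:8].CC[C:4](C)=[CH2:5]>>CC[C@:4]1(C)[CH2:1][N:9](CC(=O)OC)[O:8][CH2:5]1`, the methoxy member as `COC(=O)C[N+:9](=[CH2:1])[O-:8].CO[C:4](C)=[CH2:5]>>COC(=O)C[N:9]1[CH2:1][C@:4](C)(OC)[CH2:5][O:8]1`. The nitrone `[CH2:1]=[N+:9]([O-:8])CC(=O)OC` is common to both, with its methylene carbon C1, its nitrogen N9, its oxygen O8 and an ester-bearing chain on N9. Its partner is the alkene `[CH2:5]=[C:4](C)CC` in the one case and `[CH2:5]=[C:4](C)OC` in the other. Each alkene has a methylene end, C5, and a disubstituted carbon, C4, with a methyl group on C4 in both. Two bonds form, C1-C4 and O8-C5, and a five-membered ring closes that holds C1, N9, O8, C5 and C4. The one difference is the second group on C4: an ethyl group in one member, a methoxy group in the other. That group sits directly on an atom that gains a bond, and in the methoxy member an oxygen stands on C4 where the ethyl member has a carbon.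

From the structures the forecaster reasoned that the ethyl member would behave like a plain alkyl alkene. It expected the oxygen lone pair of the methoxy group to act as a strong donor and to make the cycloaddition easier. It reasoned that part of this advantage would be lost, since C5 would be the alkene's strongest nucleophilic carbon and would meet the oxygen of the nitrone. The forecaster judged that the donor effect should still outweigh this mismatch. It concluded that the methoxy member should have the lower barrier by a small margin.

The level is ωB97M-V/def2-TZVP//B3LYP-D3(BJ)/def2-SVP in the gas phase, the energies are given in electronic energy and a barrier is counted from the separated molecules, unless something else is named. On the order of the two barriers, the blind forecast that the methoxy member would have the lower barrier does not hold: the barrier in electronic energy above the separated molecules at ωB97M-V/def2-TZVP//B3LYP-D3(BJ)/def2-SVP in the gas phase for the ethyl member, 17.1 kcal/mol, is lower than that for the methoxy member, 21.3 kcal/mol. The blind forecast of 1.5 kcal/mol for the gap by which the methoxy member would lie below the other, both barriers taken in electronic energy above the separated molecules at ωB97M-V/def2-TZVP//B3LYP-D3(BJ)/def2-SVP in the gas phase, came out 5.7 kcal/mol too large. Set directly against each other, the barrier in electronic energy above the separated molecules at ωB97M-V/def2-TZVP//B3LYP-D3(BJ)/def2-SVP in the gas phase of the methoxy member lies 4.2 kcal/mol above that of the ethyl member. For comparison, the barrier in electronic energy above the separated molecules at B3LYP-D3(BJ)/def2-SVP in the gas phase for the ethyl member, 10.1 kcal/mol, is lower than that for the methoxy member, 15.5 kcal/mol.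

Each transition state can now be read atom by atom, and bond orders are Wiberg bond orders in the IAO basis and charges are IAO charges, at B3LYP-D3(BJ)/def2-SVP. The changed group stands on C4, and C4 is one end of the forming C1-C4 bond. The charge on that carbon is the place to begin. In the calculation, the charge on C4 at the transition state of the ethyl member, -0.01 e, is more negative than that at the transition state of the methoxy member, 0.17 e. The other new bond, O8-C5, ends at the methylene carbon, one atom along from the changed group. There, the charge on C5 at the transition state of the ethyl member, -0.22 e, is more positive than that at the transition state of the methoxy member, -0.27 e. For the remaining measures of the transition state, the two members are about the same in the mean share of their change in bond order that the two forming bonds have made, the charge on C1, the charge on O8 and the synchronicity, all at the transition state. The step ends in the five-membered ring of each product, and the reaction energy in electronic energy between the separate, relaxed molecules of the two sides at ωB97M-V/def2-TZVP//B3LYP-D3(BJ)/def2-SVP in the gas phase for the ethyl member, -34.8 kcal/mol, is lower than that for the methoxy member, -29.9 kcal/mol.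

Does the charge on C5 at the transition state go along with the barrier in this pair?

In this pair the lower barrier in electronic energy above the separated molecules at ωB97M-V/def2-TZVP//B3LYP-D3(BJ)/def2-SVP in the gas phase goes with the less negative charge on C5 at the transition state.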